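Two bonds have to break in `COC(=O)Oc1ccc([C:9]2=[CH:4][C:2](=[O:5])[C:7](=[O:3])[O:6]2)cc1>>COC(=O)Oc1ccc([C:9]([CH:4]=[C:2]=[O:5])=[O:6])cc1.[C-:7]#[O+:3]`, O6-C7 and C7-C2, and no pair of atoms that stands unbonded in the reactant ends up bonded. As drawn, from left to right, this step is a loss of carbon monoxide from a furan-2,3-dione to an alpha-oxoketene.

What is the reactant, then? It is one molecule built on a five-membered ring of four carbons and one oxygen. Read the ring from its oxygen: O6 is bonded to C9 and to C7, C9 has a double bond to C4, C4 is joined to C2, and C2 is joined to C7. Both C2 and C7 are carbonyl carbons, with O5 on C2 and O3 on C7.

What sits on the ring? C4 carries one hydrogen, and C9 carries a benzene ring. Across that benzene ring from C9 stands an oxygen bearing a methoxycarbonyl group.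

Now, what does each broken bond leave? With O6-C7 gone, O6 has C9 as its one partner, and O6-C9 rises to a double bond. That makes C9 a ketone carbon, and C4-C9 drops to a single bond. With C7-C2 gone, C2 keeps O5 and C4, and C2-C4 rises to a double bond. The chain from C4 through C2 to O5 is the ketene unit of the organic product. And the two atoms that leave? C7 and O3 form carbon monoxide, drawn with a triple bond, a negative charge on C7 and a positive charge on O3.

Every barrier is taken from the reactant at its lowest located minimum; every structure stays as optimised in the gas phase; a solvent model changes the energy alone; every barrier here is an electronic energy at B3LYP-D3(BJ)/def2-SVP. From the gas phase to a conductor-like polarizable continuum model of toluene this step's barrier goes from 28.5 kcal/mol to 30.4 kcal/mol; the shift with the change of medium is +1.9 kcal/mol. With 368 steps of this class counted, the shift of the barrier has +1.7 kcal/mol as its median and +0.9 kcal/mol to +2.0 kcal/mol as the span of eight in ten; this step is one of the counted; it lies within that span. When a further step of the class is taken up, to get the barrier in the conductor-like model of toluene, add 1.7 kcal/mol to the one in the gas phase; the margin on that is 0.8 kcal/mol, the span's greatest distance from the median; the margin speaks of the shift alone and leaves open whether the continuum model is right. Worked through for this step, 28.5 kcal/mol plus 1.7 kcal/mol equals 30.2 kcal/mol, and the calculation in the conductor-like model of toluene has 30.4 kcal/mol; the gap, 0.2 kcal/mol, lies inside the margin; with nothing added the gap would be 1.9 kcal/mol.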